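`C[C:5](=[O:1])/[CH:4]=[CH:7]\[O:8][C:3](=O)c1ccc([N+](=O)[O-])cc1`

Next to the reacting atoms as drawn sit a methyl group on C5 and a para-nitrophenyl ring on C3: `C[C:5](=[O:1])/[CH:4]=[CH:7]\[O:8][C:3](=O)c1ccc([N+](=O)[O-])cc1>>C/[C:5]([O:1][C:3](=O)c1ccc([N+](=O)[O-])cc1)=[CH:4]/[CH:7]=[O:8]`. The step drawn here, read from left to right, is a 1,5-shift of an acyl group between the two oxygens of an enol ester of a 1,3-dicarbonyl compound.

On the left, C5 is a ketone carbon: it carries the methyl group, the carbonyl oxygen O1 and the alkene carbon C4. C4 bears one hydrogen and is double-bonded to C7, which bears one hydrogen and the ester oxygen O8. As drawn, C5 and O8 stand cis across that double bond. O8 links C7 to C3, the acyl carbon. C3 carries its own carbonyl oxygen and the aryl ring, whose nitro group stands para to C3. Neither the methyl group nor the aryl ring with its nitro group changes any bond, and the carbonyl oxygen on C3 stays a carbonyl oxygen on both sides.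

One bond forms and one breaks: O1-C3 forms and O8-C3 breaks. Four bonds along the chain O1, C5, C4, C7, O8 change order: C5-C4 rises to a double bond and C7-O8 rises to a double bond, while O1-C5 drops to a single bond and C4-C7 drops to a single bond.

New in `C/[C:5](=[CH:4]/[CH:7]=[O:8])[O:1][C:3](=O)c1ccc([N+](=O)[O-])cc1` is an aldehyde: C7 now bears one hydrogen and the carbonyl oxygen O8. C5 now bears the methyl group and the ester oxygen O1, and O1 holds the acyl group. Across the new double bond on C5 and C4, the methyl group stands trans to C7.

Barriers from the reactant at its lowest located minimum, in electronic energy, in the gas phase, on geometries optimised at B3LYP-D3(BJ)/def2-SVP. Between B3LYP-D3(BJ)/def2-SVP and B3LYP-D3(BJ)/def2-TZVP this step's barrier moves by -0.1 kcal/mol: from 18.3 kcal/mol to 18.2 kcal/mol. That move has a median of -0.1 kcal/mol in its class (208 steps computed alike) and runs from -0.5 kcal/mol to +0.7 kcal/mol in eight of ten: this step lies inside that span. Between B3LYP-D3(BJ)/def2-SVP and B3LYP-D3(BJ)/def2-TZVP the class's median move is small, -0.1 kcal/mol: on a next step of this class computed alike it is the allowance that counts: 0.8 kcal/mol around the barrier at B3LYP-D3(BJ)/def2-SVP with the median added, as in eight of ten or more of these steps. On this step itself 18.3 kcal/mol with the median added gives 18.2 kcal/mol, 0.0 kcal/mol from the 18.2 kcal/mol at B3LYP-D3(BJ)/def2-TZVP: within that allowance; with nothing added the two barriers lie 0.1 kcal/mol apart; this step is one of the 208 steps counted.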